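What does a reader who has only the drawn structures notice first? The forecaster thought at once of a migration. In `[H]/N=[C:7](\[C:6](C)=[N:8]\N)[CH2:9]N` the aminomethyl carbon C9 sits on the imine carbon C7, and in `C[C:6]([N:8](N)[CH2:9]N)=[C:7]=N` it sits on the hydrazone nitrogen N8, with C6 between the two. C9-C7 breaks and C9-N8 forms. The reacting atoms C9, C7, C6 and N8 close a ring of four atoms at the saddle point.

How high would such a shift come? The forecaster reasoned that a saturated carbon passing over a three-atom backbone through a four-centre arrangement is electronically disfavoured, so the barrier should exceed that of a polar addition or a proton transfer. It reasoned further that the amino group on C9 could take up positive charge, and that the migrating carbon would then be iminium-like. The forecaster thought that the lone pair on N8 could reach for C9 as the old bond stretches. Weighing these against each other, the forecaster expected the softening to count for a good deal in the barrier.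

What would this do to the geometry? The forecaster argued that a partly ionic migrating group should leave both partial bonds stretched, with the carbon-carbon contact expected to be slightly the longer. It pictured C9 roughly evenly placed over C7, C6 and N8. The forecaster judged that the two bonds would be extended to a like degree, and it concluded that the transition state should be central.

Now to what has to be known, starting with where C9 stands at the saddle point. As reference marks, the optimised minima have C9-C7 at 1.53 Å at the reactant end of the path and C9-N8 at 1.47 Å at the product end of the path. For the forming bond the saddle point shows C9-N8 at 2.34 Å at the transition state. On this distance, the forecast of 2.10 Å for C9-N8 came out 0.24 Å too short. The breaking bond is found as C9-C7 at 2.52 Å. The forecast of 2.20 Å for C9-C7 came out 0.32 Å too short.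

Is this stationary point a true saddle, and which motion carries it over? The frequency analysis returns a single imaginary frequency of 393i cm-1, and of the stretching of the two forming and breaking bonds in the imaginary mode, C9-C7 makes up 90%.

How far have the bonds come? A convention is needed before that question: the charges are IAO charges and the bond orders are of Wiberg's kind, in the IAO basis, at B3LYP-D3(BJ)/def2-SVP. By that count, C9-N8 has covered 32% of the way to its product bond order at the transition state, while C9-C7 has covered 79% of the way to its product bond order. As a mean, the two forming and breaking bonds have made 55% of their change in bond order on average. Concerning the position along the path, the blind forecast that the transition state would be central holds: the transition state is central.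

What remains is the height, and an energy needs its convention too: unless something else is named, an energy here is an electronic energy at ωB97M-V/def2-TZVP on geometries from B3LYP-D3(BJ)/def2-SVP in the gas phase, and a barrier is counted from the minimum at the reactant end of the path. The product side comes with a reaction energy of 27.1 kcal/mol in electronic energy between the minima at the two ends of the path at ωB97M-V/def2-TZVP//B3LYP-D3(BJ)/def2-SVP in the gas phase. Does the height depend on the functional? A second functional yields a barrier in electronic energy above the minimum at the reactant end of the path at M06-2X/def2-TZVP//B3LYP-D3(BJ)/def2-SVP in the gas phase that comes to 94.7 kcal/mol. The reference method arrives at a barrier in electronic energy above the minimum at the reactant end of the path at ωB97M-V/def2-TZVP//B3LYP-D3(BJ)/def2-SVP in the gas phase that comes to 95.1 kcal/mol. Set against that value, the blind forecast of 50.0 kcal/mol for the barrier in electronic energy above the minimum at the reactant end of the path at ωB97M-V/def2-TZVP//B3LYP-D3(BJ)/def2-SVP in the gas phase came out 45.1 kcal/mol too low.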